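`C/[CH:3]=[CH:4]/C(F)(F)F.FC(F)(F)[C:10](=[O:9])[O:1][OH:2]`

Let us start with the bonds. C3-O2 forms and C4-O2 forms, H2-O9 forms, while O2-H2 breaks and O2-O1 breaks. Written out with the labels, the whole event is `C/[CH:3]=[CH:4]/C(F)(F)F.FC(F)(F)[C:10](=[O:9])[O:1][OH:2]>>C[C@H:3]1[C@H:4](C(F)(F)F)[O:2]1.FC(F)(F)[C:10]([OH:9])=[O:1]`.

On the board we have the alkene `C/[CH:3]=[CH:4]/C(F)(F)F`, with a methyl group on C3 and a trifluoromethyl group on C4, and the peroxy acid `FC(F)(F)[C:10](=[O:9])[O:1][OH:2]`. O2 is the outer oxygen of the peroxy acid: it carries H2 and is bound to O1, which in turn is bound to the carbonyl carbon C10. O2 ends up bonded to both alkene carbons, so a three-membered ring closes in `C[C@H:3]1[C@H:4](C(F)(F)F)[O:2]1`. What remains of the peroxy acid is `FC(F)(F)[C:10]([OH:9])=[O:1]`. There the former H2 is bound to O9, the former carbonyl oxygen. C10-O9 drops to a single bond, O1-C10 rises to a double bond, and C3-C4 drops to a single bond inside the new ring.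

The saddle point and the minima on both sides were optimised at B3LYP-D3(BJ)/def2-SVP in the gas phase. Every other level we look at is a single point on those same structures. Two questions are open. What does each change of level do to the barrier of this step? And how high is the barrier at each of these levels?

Before any energy goes on the board, we fix our convention: barriers are counted from the separated molecules; unless something else is named they are given in electronic energy, in the gas phase, at B3LYP-D3(BJ)/def2-SVP.

We begin with the dispersion term alone, keeping everything else as it is: at B3LYP-D3(BJ)/def2-SVP, in electronic energy, the D3(BJ) dispersion term lowers the barrier, counted from the separated molecules, by 4.3 kcal/mol.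

Next we leave the geometry's own level altogether. For the range-separated level with the Pople basis set, set against B3LYP-D3(BJ)/def2-SVP, ωB97X-D/6-311+G(d,p)//B3LYP-D3(BJ)/def2-SVP raises the barrier, counted from the separated molecules, by 8.1 kcal/mol, both in electronic energy in the gas phase.

Then comes the remaining level on our board, where set against B3LYP-D3(BJ)/def2-SVP, ωB97M-V/def2-TZVP//B3LYP-D3(BJ)/def2-SVP raises the barrier, counted from the separated molecules, by 11.0 kcal/mol, both in electronic energy in the gas phase.

Now the barriers themselves, in the same order. At the level of the geometry the calculation gives a barrier of 10.6 kcal/mol in electronic energy above the separated molecules at B3LYP-D3(BJ)/def2-SVP in the gas phase. With the dispersion term left out we write down a barrier of 14.8 kcal/mol in electronic energy above the separated molecules at B3LYP/def2-SVP//B3LYP-D3(BJ)/def2-SVP in the gas phase. The next line on the board is a barrier of 18.7 kcal/mol in electronic energy above the separated molecules at ωB97X-D/6-311+G(d,p)//B3LYP-D3(BJ)/def2-SVP in the gas phase. The remaining entry for this saddle point is a barrier of 21.6 kcal/mol in electronic energy above the separated molecules at ωB97M-V/def2-TZVP//B3LYP-D3(BJ)/def2-SVP in the gas phase.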